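`CC/[C:7](=[CH:8]\C)[O:1][B:5](C)C.[CH2:2]=[O:4]>>CC[C:7]([C@H:8](C)[CH2:2][O:4][B:5](C)C)=[O:1]`

`C/[CH:8]=[C:7](\C)[O:1][B:5](C)C.[CH2:2]=[O:4]>>C[C@H:8]([C:7](C)=[O:1])[CH2:2][O:4][B:5](C)C`

Taken from left to right as drawn, each of the two reactions is an aldol addition of a boron enolate to an aldehyde over a ring of six in which boron passes from the enolate's oxygen to the aldehyde's.

The ethyl member and the methyl member share their aldehyde, formaldehyde, with C2 doubly bonded to O4, and their boron unit, B5 bearing two methyl groups. On the left-hand side of each reaction stand two separate molecules: that aldehyde and an enolate in which O1 carries B5 and C7 is doubly bonded to C8. On the right-hand side stands one open-chain molecule, a ketone with its carbonyl at C7-O1, in which C8 is joined through C2 to O4, and O4 carries B5. Two bonds are new on the right-hand side, C8-C2 and B5-O4, and one is gone, O1-B5. The drawn bond orders differ as well: C7-O1 is single on the left-hand side and double on the right-hand side, and C8-C7 and O4-C2 are double on the left-hand side and single on the right-hand side. The one changed group stands on C7: an ethyl group in the ethyl member, a methyl group in the methyl member. On the left-hand side C7 is the enolate carbon that bears O1; on the right-hand side it is the ketone carbon. On each side the group is attached directly to an atom whose bonds change.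

The four numbers rest on the structures optimised at B3LYP-D3(BJ)/def2-SVP; what is compared throughout is the electronic reaction energy in the gas phase; both reaction energies are defined alike: the difference between the separate, relaxed molecules of the two sides, with the left-hand side subtracted; a difference of 1.0 kcal/mol or less is too close to call; above that, the lower reaction energy is the more negative or less positive one.

For the reaction energy at B3LYP/def2-SVP the calculation returns -32.9 kcal/mol for the ethyl member and -31.7 kcal/mol for the methyl member; the two differ by 1.2 kcal/mol, with the ethyl member the lower.

At B3LYP-D3(BJ)/def2-SVP the ethyl member shows a reaction energy of -37.0 kcal/mol, the methyl member one of -35.9 kcal/mol: a difference of 1.1 kcal/mol, and the ethyl member lies lower.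

Subtracting the ethyl member's reaction energy from the methyl member's gives the energy of a formal exchange: the methyl member's reaction forwards, the ethyl member's backwards.

The shifts from B3LYP/def2-SVP to B3LYP-D3(BJ)/def2-SVP are -4.1 kcal/mol (the ethyl member) and -4.2 kcal/mol (the methyl member); the difference reads +1.2 kcal/mol at B3LYP/def2-SVP and +1.1 kcal/mol at B3LYP-D3(BJ)/def2-SVP and so changes by 0.1 kcal/mol.

The count for this class covers 43 pairs built from 38 reactions: signs aside, the median is 4.1 kcal/mol for a reaction energy's shift and 0.7 kcal/mol for a difference's change, and 1.6 kcal/mol bounds the change in eight pairs out of ten; ranking is possible at B3LYP/def2-SVP for 34 pairs: at B3LYP-D3(BJ)/def2-SVP the ranking comes out the same in 29, opposite in none, too close to call in 5; this pair is one of the pairs counted for the class.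

Given a further pair from this class, estimate the difference at B3LYP-D3(BJ)/def2-SVP by the one at B3LYP/def2-SVP; eight times out of ten the two lie within 1.6 kcal/mol; the ranking is kept in 29 of 34 ranked pairs; for a single reaction energy the median shift is 4.1 kcal/mol: at least twice a difference's 0.7 kcal/mol; whether either level is right in itself, these counts do not say.

For this pair the rule is off by 0.1 kcal/mol, a miss within the 1.6 kcal/mol that covers eight pairs in ten; the ranking is the same both times: the ethyl member lies lower at B3LYP/def2-SVP and at B3LYP-D3(BJ)/def2-SVP.

How often such an estimate holds was counted on some computed cases of the class; for further cases it may hold less often.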